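What has to happen to the bonds in `CC(C)O[C:7](=[O:9])[CH:3]=[C:4]=[O:5].C[C:6](CC(F)(F)F)=[O:8]>>CC(C)O[C:7]1=[CH:3][C:4](=[O:5])[O:8][C@@:6](C)(CC(F)(F)F)[O:9]1`, and how high is the barrier to it?

Two new bonds have to be made, O9-C6 and C4-O8, and no bond breaks outright. Let us place those atoms. O9 is the carbonyl oxygen of the ester group, double-bonded to C7, and C7 also carries the isopropoxy group. C6 is the carbonyl carbon of the ketone, bearing a methyl group and a trifluoroethyl chain, and O8 is its oxygen. C4 is the ketene carbon, double-bonded to both C3 and O5. So each end of the ketone's carbonyl group finds a new neighbour on the ketene ester: C6 takes O9, and O8 takes C4. Each of these two atoms now has a new bond, and C6-O8 drops to a single bond.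

Now walk along the other molecule, from O9 through C7 and C3 to C4. In `CC(C)O[C:7](=[O:9])[CH:3]=[C:4]=[O:5]` that chain reads double, single, double: O9-C7, C7-C3, C3-C4. In `CC(C)O[C:7]1=[CH:3][C:4](=[O:5])[O:8][C@@:6](C)(CC(F)(F)F)[O:9]1` the double bond stands in the middle. O9-C7 drops to a single bond, C7-C3 rises to a double bond, and C3-C4 drops to a single bond. C3 keeps its one hydrogen throughout. Count the atoms of the new ring in the product: O9, C7, C3, C4, O8 and C6, six in all, two of them oxygen. C6 now bears both ring oxygens, the methyl group and the trifluoroethyl chain, and the product is drawn with one configuration at that carbon. All of these changes belong to the same step, so the question comes down to one saddle point and its height.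

No structure was relaxed in a solvent: each number there rests on single points at the gas-phase geometries and is set against the gas phase; energies are electronic, at B3LYP-D3(BJ)/def2-SVP, the barrier counted from the complex of the two partners; 0.5 kcal/mol or less counts as about the same. For this step the calculation finds a barrier of 9.2 kcal/mol in the gas phase. For acetonitrile, the conductor-like model lowers the barrier by 0.3 kcal/mol; SMD lowers it by 0.9 kcal/mol: the first counts as about the same as in the gas phase. For toluene, the conductor-like model leaves the barrier unchanged to the tenth of a kcal/mol; SMD lowers it by 0.3 kcal/mol: both count as about the same as in the gas phase. Acetonitrile and toluene leave the barrier about where the other does, 0.3 kcal/mol apart, both in the conductor-like model. In the drawn product O5 stands outside the ring, as the carbonyl oxygen on C4. The charges are IAO charges. The labelled atoms are, as drawn, C3, C4, O5, C7 and O9 of the ketene ester and C6 and O8 of the ketone: O9-C6 forms, C4-O8 forms, C6-O8 drops to a single bond, O9-C7 drops to a single bond, C3-C4 drops to a single bond, and C7-C3 rises to a double bond. Signs aside, the labelled atoms bear about as much charge at the transition state as at the reactant end of the path. Take 100 steps computed alike whose labelled atoms bear about as much charge, signs aside, at the transition state: acetonitrile in the conductor-like model lowers the barrier in 46 of them, leaves it about the same in 36 and raises it in 18; this step is among the 36 with about the same barrier; in SMD acetonitrile lowers this step's barrier.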